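`N[c:8]1[cH:6][c:13](N)[nH][cH:9]1>>N[C:8]1=[CH:6][C@@:13]2(N)N[C@@H:9]12` is the first reaction and `C[n:1]1c[cH:12][cH:7][cH:11]1>>C[N:1]1C=[C-:12][CH2:7][CH+:11]1` is the second reaction. Each starts from a pyrrole, a five-membered ring of four carbon atoms and one nitrogen atom, and each ends in one molecule with the same atoms joined in another way.

What goes into the first reaction is `N[c:8]1[cH:6][c:13](N)[nH][cH:9]1`. The ring nitrogen bears a hydrogen. Going round from it, the ring runs through C13, C6, C8 and C9 and returns to the nitrogen. C13 and C8 each bear an amino group; C6 and C9 each bear one hydrogen. The two carbons next to the ring nitrogen are C13 and C9, and at the start they are not bonded to one another.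

C13-C9 forms, and it joins the two neighbours of the ring nitrogen. In the drawing, C13-C6 drops to a single bond, C8-C9 drops to a single bond, and C8-C6 rises to a double bond.

The product is `N[C:8]1=[CH:6][C@@:13]2(N)N[C@@H:9]12`. The old ring is now divided into a three-membered ring and a four-membered ring that share one edge. The nitrogen, C13 and C9 make up one of them; C13, C6, C8 and C9 make up the other. C13 now has four single bonds: to its amino group, to the ring nitrogen, to C6 and to C9. C13 and C9 are both drawn as stereocentres. No hydrogen changes its place: the seven bonds to hydrogen of the starting molecule, four in the two amino groups, one on the ring nitrogen, one on C6 and one on C9, are all there in the product.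

All barriers here stand at ωB97M-V/def2-TZVP on geometries from B3LYP-D3(BJ)/def2-SVP in the gas phase; each barrier is counted from the minimum at the reactant end of the path. Zero-point and thermal terms come from a frequency calculation at B3LYP-D3(BJ)/def2-SVP, at 298.15 K. The first reaction's barrier in kcal/mol: electronic energy 81.0; with zero-point energy 78.7; enthalpy 78.4; free energy (harmonic, 1 atm) 79.2; free energy (low modes after Grimme, 1 M) 79.1.

What goes into the second reaction is `C[n:1]1c[cH:12][cH:7][cH:11]1`. Here the ring nitrogen is N1, and it bears a methyl group. Each of the four ring carbons bears one hydrogen. N1 is bonded to C11 on one side and to an unlabelled carbon on the other; C11 is bonded to C7, C7 to C12, and C12 to the unlabelled carbon. H12 is the hydrogen on C12. With three bonds to hydrogen in the methyl group and four on the ring, the count is seven again.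

C12-H12 breaks and C7-H12 forms: the hydrogen moves from one ring carbon to its neighbour. C7-C11 drops to a single bond in the drawing.

The product is `C[N:1]1C=[C-:12][CH2:7][CH+:11]1`. C7 now bears two hydrogens and has single bonds alone. C12 is left with no hydrogen; it is drawn with a negative formal charge and a double bond to the unlabelled carbon. C11 keeps its hydrogen and is drawn with a positive formal charge, next to N1. The five-membered ring stays whole. The methyl group on N1 is untouched.

The barrier of the second reaction, kind by kind, in kcal/mol: 81.8 (electronic energy), 78.4 (with zero-point energy), 78.3 (enthalpy), 78.8 (free energy, harmonic, 1 atm), 78.5 (free energy, low modes after Grimme, 1 M). From 1 atm to 1 M neither free-energy barrier moves: in each reaction one species becomes one saddle point. The low modes' treatment after Grimme moves the first reaction's barrier by about 0.0 and the second's by about -0.2 kcal/mol in the last step, apart from the standard state.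

Read off the drawings, in the second reaction a hydrogen is among the atoms whose bonds form or break, in the first reaction none is; both start from one molecule and end as one.

The drawings show other likenesses. Both starting molecules are pyrroles, both have seven bonds to hydrogen, and each product is drawn with one double bond.

They also part in several ways. One pyrrole bears two amino groups and a hydrogen on the ring nitrogen; the other bears a methyl group on the ring nitrogen and hydrogens elsewhere. One reaction makes a carbon-carbon bond and turns one ring into two; the other keeps its one ring and moves a hydrogen between neighbouring carbons. One product is drawn with no formal charge and with two stereocentres; the other is drawn with a positive and a negative formal charge and with no stereocentre.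

The ring closure across the diaminopyrrole changes bonds among carbon atoms alone: -2.3 kcal/mol is the first reaction's zero-point step; the 5,257 reactions from one molecule with no hydrogen among the atoms whose bonds form or break have a median of -1.9, with the first tenth at -3.3 and the last at -0.8 kcal/mol: it lies between the two tenths. Hydrogen H12 goes from C12 to C7, carbon to carbon: -3.4 kcal/mol is the second reaction's zero-point step; the 830 reactions from one molecule, where a hydrogen goes from carbon to carbon, have a median of -3.7, with the first tenth at -5.2 and the last at -2.7 kcal/mol: it lies between the two tenths.

Side by side, adding zero-point energy moves the second reaction's barrier by -3.4 and the first reaction's by -2.3 kcal/mol: the second reaction's step is the lower by 1.1 kcal/mol. Seven bonds to hydrogen were counted in each starting molecule; the first reaction has seven modes above 2,500 cm-1 in the reactant and seven at the saddle point; the second has seven and six; in both the first count equals the number of bonds to hydrogen atoms. C12-H12 breaks and C7-H12 forms in the hydrogen shift, and the modes above 2,500 cm-1 move the first reaction's barrier by -0.3 and the second's by -4.7 kcal/mol: the second reaction's part is the lower by 4.4 kcal/mol; all other modes together move the first's by -2.0 and the second's by +1.3 kcal/mol. The zero-point step is the lower where a hydrogen is among the atoms whose bonds form or break, as in 79 of 100 pairs of this kind. The modes above 2,500 cm-1 are the stretches of the bonds to hydrogen; in the second reaction the hydrogen whose bond breaks has no such stretch at the saddle point, and that stretch's zero-point energy comes off the barrier.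

With the ring closure placed beside the hydrogen shift, in electronic energy and in free energy (low modes after Grimme, 1 M) alike the two barriers lie within 1.0 kcal/mol of each other.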